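You asked how this diazo compound adds across this ester-bearing alkene: which atoms join to which, and how high is each barrier?

Let us begin with the drawings. The first molecule is `C[CH:2]=[N+:4]=[N-:6]`. C2 carries a methyl group and a hydrogen, and it is double-bonded to N4, which is double-bonded in turn to the terminal N6. The second molecule is `COC(=O)[CH:7]=[C:3](C)C`. C7 carries the ester group and a hydrogen, C3 carries two methyl groups, and a double bond joins C3 and C7.

The ends of the first molecule are C2 and N6, and the ends of the second are C3 and C7. Two bonds form, and a ring of five atoms results. One pairing joins C2 to C3 and N6 to C7: `C[CH:2]=[N+:4]=[N-:6].COC(=O)[CH:7]=[C:3](C)C>>COC(=O)[C@@H:7]1[N:6]=[N:4][C@@H:2](C)[C:3]1(C)C`. The other pairing joins C2 to C7 and N6 to C3: `C[CH:2]=[N+:4]=[N-:6].COC(=O)[CH:7]=[C:3](C)C>>COC(=O)[C@@H:7]1[C@@H:2](C)[N:4]=[N:6][C:3]1(C)C`. In either pairing, C2-N4 drops to a single bond, and so does C3-C7.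

Each pairing comes in two forms, and these differ in the drawn configuration at C2. Paths 3 and 4 give `COC(=O)[C@@H]1N=N[C@@H](C)C1(C)C` and `COC(=O)[C@@H]1N=N[C@H](C)C1(C)C`. Paths 1 and 2 give `COC(=O)[C@@H]1[C@@H](C)N=NC1(C)C` and `COC(=O)[C@@H]1[C@H](C)N=NC1(C)C`.

What might one predict from these structures? The forecaster reasoned that C2 would be the nucleophilic end and that N6 would be the electron-poorer end. It reasoned that the ester group would pull electron density from C7 and that C3 would become the electrophilic end. The forecaster judged that C2 with C3 and N6 with C7 would be the matched pairing. The forecaster expected that this match would outweigh the price of bringing a methyl-bearing carbon up to a carbon with two methyl groups. The forecaster thought that paths 1 and 3 would keep the methyl on C2 and the ester on opposite faces, and that this approach would have the lower barrier in each pair. The forecaster expected that the barriers would rise from path 3 through path 4 and path 1 to path 2.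

The level is ωB97M-V/def2-TZVP//B3LYP-D3(BJ)/def2-SVP in the gas phase and the energies are given in electronic energy, unless something else is named; a barrier is counted from the separated molecules. The blind forecast that the barriers would rise in the order path 3, path 4, path 1 and path 2 stays open: the calculation does not settle it: in rising order of the barrier in electronic energy above the separated molecules at ωB97M-V/def2-TZVP//B3LYP-D3(BJ)/def2-SVP in the gas phase: path 2, 12.3 kcal/mol, and path 1, 12.4 kcal/mol, and path 4, 13.0 kcal/mol, and path 3, 13.3 kcal/mol, about the same.

Now let us follow the paths to their saddle points. In all four, the reacting atoms form a ring of five atoms at the transition state, and the ester's carbonyl group is s-cis to the reacting C3-C7 double bond. Take the pairing that makes C2-C3 and N6-C7. The calculation has lengths of 2.17 Å for C2-C3 and 2.40 Å for N6-C7 at the transition state of path 3, and lengths of 2.18 Å for C2-C3 and 2.40 Å for N6-C7 at the transition state of path 4. Then take the pairing that makes C2-C7 and N6-C3. The optimised structures have lengths of 2.28 Å for C2-C7 and 2.17 Å for N6-C3 at the transition state of path 1, and lengths of 2.31 Å for C2-C7 and 2.14 Å for N6-C3 at the transition state of path 2.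

Now set the barriers side by side. The barrier in electronic energy above the separated molecules at ωB97M-V/def2-TZVP//B3LYP-D3(BJ)/def2-SVP in the gas phase of path 2 and that of path 1 lie 0.1 kcal/mol apart, which counts as about the same. Path 2 and path 1 lie too close to name a winner. The barrier in electronic energy above the separated molecules at ωB97M-V/def2-TZVP//B3LYP-D3(BJ)/def2-SVP in the gas phase of path 2 and that of path 4 lie 0.7 kcal/mol apart, which counts as about the same. The whole set spans a range of 1.0 kcal/mol between the lowest and the highest value of the barrier in electronic energy above the separated molecules at ωB97M-V/def2-TZVP//B3LYP-D3(BJ)/def2-SVP in the gas phase in the series.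

What sets the saddle points apart? The bond orders are of Wiberg's kind, in the IAO basis and the charges are IAO charges, at B3LYP-D3(BJ)/def2-SVP. Look at the two atoms of the diazo end. In rising order of the charge on C2 at the transition state: path 3, -0.12 e, and path 4, -0.12 e, about the same; path 1, -0.09 e, and path 2, -0.09 e, about the same. In rising order of the charge on N6 at the transition state: path 1, -0.11 e, and path 2, -0.11 e, about the same; path 3, -0.07 e, and path 4, -0.07 e, about the same. The alkene carbons come next, with a charge of -0.26 e on C7 at the transition state of path 3 and a charge of 0.06 e on C3. The other pairing has a charge of -0.23 e on C7 at the transition state of path 1 and a charge of 0.06 e on C3.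

How far have the bonds come? At the transition state of path 4, C2-C3 is further along than N6-C7. The transition state is early in all four paths.

A second set of barriers has a barrier of 8.8 kcal/mol in electronic energy above the separated molecules at B3LYP-D3(BJ)/def2-SVP in the gas phase on path 2 and a barrier of 9.1 kcal/mol in electronic energy above the separated molecules at B3LYP-D3(BJ)/def2-SVP in the gas phase on path 1. In that set there also stand a barrier of 9.5 kcal/mol in electronic energy above the separated molecules at B3LYP-D3(BJ)/def2-SVP in the gas phase on path 4 and a barrier of 10.4 kcal/mol in electronic energy above the separated molecules at B3LYP-D3(BJ)/def2-SVP in the gas phase on path 3.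

Finally, the products. In rising order of the reaction energy in electronic energy between the separate, relaxed molecules of the two sides at ωB97M-V/def2-TZVP//B3LYP-D3(BJ)/def2-SVP in the gas phase: path 1, -41.6 kcal/mol; path 2, -38.2 kcal/mol; path 3, -35.5 kcal/mol, and path 4, -35.2 kcal/mol, about the same.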